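Fluorine sits on both inner alkene carbons of the reaction `[OH+]=C([C:5](F)=[CH2:9])[C:1](F)=[CH2:6]>>OC1=[C:1](F)[CH2:6][CH2:9][C+:5]1F`, C1 and C5, and each of these two carbons is joined to the same central carbon. As drawn, from left to right, this step is a Nazarov cyclisation. The reactant is a cation with its formal positive charge on oxygen: the central carbon holds a double bond to an oxygen that bears one hydrogen, and it links two fluoroalkene arms. In one arm C1 is doubly bonded to the methylene carbon C6; in the other, C5 is doubly bonded to the methylene carbon C9. C6 and C9 each bear two hydrogens and carry no other substituent. The chain C6, C1, central carbon, C5, C9 holds five carbons, and its two ends are the atoms that must join. C9-C6 forms between these two methylene ends. C9-C5 drops to a single bond, and C1-C6 drops to a single bond. The central carbon's bond to oxygen is drawn double in the reactant and single in the product, and its bond to C1 is drawn single in the reactant and double in the product. What is new in the product is a five-membered carbon ring, closed through C9-C6, with a hydroxyl group on the central carbon. The formal positive charge now stands on C5, which keeps its fluorine.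

Gas phase, electronic energies, barriers from the reactant at its lowest located minimum; the geometries come from B3LYP-D3(BJ)/def2-SVP. This step's barrier reads 22.7 kcal/mol at B3LYP/def2-SVP and 21.6 kcal/mol at B3LYP-D3(BJ)/def2-SVP, a move by -1.1 kcal/mol. Among the 133 steps of its class computed alike the median move is -1.4 kcal/mol; between -2.2 kcal/mol and -0.6 kcal/mol lie eight of ten: this step lies inside that span. In eight of ten or more of these steps the class's median, added to the barrier at B3LYP/def2-SVP, gave the barrier at B3LYP-D3(BJ)/def2-SVP to within 0.8 kcal/mol: on a next step of the class computed alike allow for that much. For this step too the sum came within the allowance: 21.3 kcal/mol, 0.3 kcal/mol from its barrier at B3LYP-D3(BJ)/def2-SVP; without the median added the miss is 1.1 kcal/mol; this step is one of the 133 steps counted.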